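I start with what is drawn. `CC(=O)Oc1ccc([C:6]#[N+:7][S-:8])cc1` has a benzene ring with the ester group on one side. On the opposite side of that ring stands C6. C6 is triple-bonded to N7, N7 carries a formal plus charge, and S8 sits on N7 with a formal minus charge. That gives me a three-atom chain: C6, N7, S8. The aryl ring is on the C6 end, and S8 has nothing further on it.

The other molecule is `Cl[C:9]#[CH:5]`. Its two carbons differ. C9 bears the chlorine and C5 bears the hydrogen.

Each end of the chain must find one carbon of that triple bond. I see two ways to pair them.

One way is the substituted carbon at sulfur path. There C6-C5 forms and S8-C9 forms. The drawn product is `CC(=O)Oc1ccc(-c2cc(Cl)sn2)cc1`, with chlorine on the ring carbon bonded to sulfur.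

The other way is the substituted carbon at carbon path. There C6-C9 forms and S8-C5 forms. The drawn product is `CC(=O)Oc1ccc(-c2nscc2Cl)cc1`, with chlorine on the ring carbon next to the one that bears the aryl group.

Both products hold a ring of five atoms: nitrogen, sulfur and three carbons. The fork is only a question of which carbon goes to which end.

What should I look for? From the structures one would expect sulfur to be the nucleophilic end of the chain. The forecaster reasoned that S8 would seek the chlorine-bearing C9, since nucleophiles would typically add at such a carbon. The forecaster argued that C6 should prefer C5, since that would keep the aryl ring apart from the chlorine. The forecaster judged that both arguments would point the same way. The forecaster expected that the substituted carbon at sulfur path would have the lower barrier.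

Unless something else is named, an energy here is an electronic energy at ωB97M-V/def2-TZVP on geometries from B3LYP-D3(BJ)/def2-SVP in the gas phase, and a barrier is counted from the separated molecules. Now the heights of the two paths: the blind forecast that the substituted carbon at sulfur path would have the lower barrier does not hold: the barrier in electronic energy above the separated molecules at ωB97M-V/def2-TZVP//B3LYP-D3(BJ)/def2-SVP in the gas phase on the substituted carbon at sulfur path, 12.3 kcal/mol, and that on the substituted carbon at carbon path, 12.3 kcal/mol, are about the same.

I want the saddle points next, one at a time. I go to the forming bonds. The calculation has lengths of 2.32 Å for C6-C5 and 2.76 Å for S8-C9 at the transition state of the substituted carbon at sulfur path. For the other pairing, the optimised structure has lengths of 2.38 Å for C6-C9 and 2.66 Å for S8-C5 at the transition state of the substituted carbon at carbon path.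

Lengths alone leave me short of a measure of progress. I take one: bond orders are Wiberg bond orders in the IAO basis, at B3LYP-D3(BJ)/def2-SVP. How far have the forming bonds come? The mean share of their change in bond order that the two forming bonds have made at the transition state of the substituted carbon at sulfur path, 18%, and that at the transition state of the substituted carbon at carbon path, 19%, are about the same.

Where does that place each saddle point along its path? The transition state is early in both paths.

Do the two new bonds of a path move evenly? I take the sulfur path now. At the transition state of the substituted carbon at sulfur path, C6-C5 and S8-C9 are about equally far along. I turn to the carbon path. S8-C5 and C6-C9 are about equally far along at the transition state of the substituted carbon at carbon path. Evenness has its own index as well. The synchronicity at the transition state of the substituted carbon at carbon path, 0.91, is smaller than that at the transition state of the substituted carbon at sulfur path, 1.00.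

Back to the energies, and to the gap between the two paths. The barrier in electronic energy above the separated molecules at ωB97M-V/def2-TZVP//B3LYP-D3(BJ)/def2-SVP in the gas phase of the substituted carbon at carbon path and that of the substituted carbon at sulfur path lie 0.0 kcal/mol apart, which counts as about the same. Set side by side, the substituted carbon at carbon path and the substituted carbon at sulfur path lie too close to name a winner.

Now the far side of the reaction, the two products. The reaction energy in electronic energy between the separate, relaxed molecules of the two sides at ωB97M-V/def2-TZVP//B3LYP-D3(BJ)/def2-SVP in the gas phase on the substituted carbon at sulfur path, -90.6 kcal/mol, and that on the substituted carbon at carbon path, -90.8 kcal/mol, are about the same.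

One more look at the barriers remains. The barrier in electronic energy above the separated molecules at B3LYP-D3(BJ)/def2-SVP in the gas phase on the substituted carbon at sulfur path, 8.5 kcal/mol, and that on the substituted carbon at carbon path, 8.5 kcal/mol, are about the same.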